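`C[C:6]1=[CH:5][CH2:10][S:3](=O)(=O)[CH2:4][CH:1]=[C:7]1C(F)F`

Two methylene carbons, C10 and C4, flank the sulfur S3, which carries two oxygens and closes a seven-membered ring. Next to C10 stands C5, which bears one hydrogen and is double-bonded to C6; C6 bears a methyl group. Next to C4 stands C1, which bears one hydrogen and is double-bonded to C7; C7 bears a difluoromethyl group. C6 and C7 are joined by a single bond. Drawn in full, the step is `C[C:6]1=[CH:5][CH2:10][S:3](=O)(=O)[CH2:4][CH:1]=[C:7]1C(F)F>>C/[C:6]([CH:5]=[CH2:10])=[C:7](\C(F)F)[CH:1]=[CH2:4].O=[S:3]=O`.

The step drawn here, read from left to right, is a cheletropic loss of sulfur dioxide from a 2,7-dihydrothiepine 1,1-dioxide to a hexa-1,3,5-triene whose middle double bond is cis along the chain. In the triene that forms, the chain runs cis through the middle double bond, so the two other groups on that bond, one of them a methyl group, stand cis to each other; whether the bond is labelled E or Z depends only on the priority ranks of its groups.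

Which bonds have to change? C10-S3 and C4-S3 break, and the sulfur leaves with both its oxygens as sulfur dioxide. C10-C5, C6-C7 and C1-C4 each rise to a double bond, while C5-C6 and C7-C1 each drop to a single bond. How far has each of these changes come at the transition state, and what does the climb cost?

Start with the two bonds to sulfur. In the reactant the ring has a C10-S3 distance of 1.85 Å at the reactant end of the path and a C4-S3 distance of 1.85 Å. At the saddle point the optimised structure has lengths of 2.52 Å for C10-S3 and 2.31 Å for C4-S3 at the transition state.

How much bonding is left in those two links? The charges are IAO charges and the bond orders are of Wiberg's kind, in the IAO basis, at B3LYP-D3(BJ)/def2-SVP. The saddle point keeps a bond order of 0.19 for C10-S3 at the transition state and a bond order of 0.30 for C4-S3. C10-S3 stands at 74% of its change in bond order, and C4-S3 stands at 61% of its change in bond order. On average the two breaking bonds stand at 68% of their change in bond order, and the step has a synchronicity of 0.91 at the transition state.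

And the carbon chain between C10 and C4? The bonds that end double show a bond order of 1.60 for C10-C5 at the transition state, a bond order of 1.44 for C6-C7 and a bond order of 1.49 for C1-C4. The two that end single show a bond order of 1.28 for C5-C6 and a bond order of 1.32 for C7-C1.

Which way does electron density run as the two carbons part from sulfur? At the sulfur the calculation places 1.91 e on S3 at the reactant end of the path, then 1.46 e on S3 at the transition state. One neighbouring carbon has -0.44 e on C10 at the reactant end of the path, then -0.29 e on C10 at the transition state. The other has -0.44 e on C4 at the reactant end of the path, then -0.34 e on C4 at the transition state.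

Where between reactant and product does this point lie? This is a late transition state. Is there any stop on the way there? Along the path the bonds change in one stage.

How high is the climb to this point? The level is ωB97M-V/def2-TZVP//B3LYP-D3(BJ)/def2-SVP in the gas phase, the energies are given in free energy (harmonic, 1 atm) and a barrier is counted from the minimum at the reactant end of the path, unless something else is named. In the calculation, keeping the structures of the saddle point and of the minima on both sides as B3LYP-D3(BJ)/def2-SVP gave them, the barrier in free energy (harmonic, 1 atm) above the minimum at the reactant end of the path in the gas phase is 18.8 kcal/mol at B3LYP-D3(BJ)/def2-SVP, 30.9 kcal/mol at M06-2X/6-31G(d), 32.9 kcal/mol at PBE0-D3(BJ)/def2-TZVP, 34.9 kcal/mol at ωB97X-D/def2-TZVP and 35.7 kcal/mol at ωB97M-V/def2-TZVP.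

Where does the step end? The calculation closes it with a reaction energy of 17.8 kcal/mol at ωB97M-V/def2-TZVP//B3LYP-D3(BJ)/def2-SVP in the gas phase, in free energy (harmonic, 1 atm), between the minima at the two ends of the path.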